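In the step `C[C:7]#[N+:4][N-:3]c1ccccc1.C[C:1]#[CH:2]>>C[c:7]1[n:4][n:3](-c2ccccc2)[c:1](C)[cH:2]1`, a phenyl ring sits on N3 and a methyl group on C7, at the two ends of the chain C7, N4, N3. On the alkyne partner a methyl group sits on C1, and C2 carries a hydrogen. The new bonds C7-C2 and N3-C1 form, so the phenyl-bearing nitrogen ends up joined to the methyl-bearing alkyne carbon. The product is a pyrazole, a five-membered ring with a phenyl ring and two methyl groups on it.

As drawn, from left to right, this step is a 1,3-dipolar cycloaddition of a nitrile imine to an alkyne.

The forecaster reasoned that the nitrile imine would be a reactive dipole and that this reactivity would set the barrier on the electronic surface. It reasoned that a triple bond and a high-energy dipole would give way to two sigma bonds and an aromatic ring, and that this exchange would carry the reaction energy.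

The barrier of this one saddle point can be quoted in several ways, and each quotation needs a convention. The setting, unless another is named: electronic energy, ωB97M-V/def2-TZVP//B3LYP-D3(BJ)/def2-SVP, the gas phase, with a barrier measured from the separated molecules. On that footing the calculation finds a barrier that comes to 7.2 kcal/mol above the separated molecules, in electronic energy at ωB97M-V/def2-TZVP//B3LYP-D3(BJ)/def2-SVP in the gas phase. The blind forecast of 11.0 kcal/mol for the barrier in electronic energy above the separated molecules at ωB97M-V/def2-TZVP//B3LYP-D3(BJ)/def2-SVP in the gas phase came out 3.8 kcal/mol too high.

The bare electronic energy is the beginning of a ladder of kinds of energy. Zero-point energy brings a barrier that comes to 7.9 kcal/mol above the separated molecules, in electronic energy with zero-point energy at ωB97M-V/def2-TZVP//B3LYP-D3(BJ)/def2-SVP in the gas phase. With enthalpy the saddle point stands at a barrier that comes to 7.5 kcal/mol above the separated molecules, in enthalpy at ωB97M-V/def2-TZVP//B3LYP-D3(BJ)/def2-SVP in the gas phase.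

The next rung is the quantity of activation that enters a rate constant: the gap between the transition state and its starting state once thermal and entropic terms are counted. The harmonic treatment places the saddle point at a barrier that comes to 19.1 kcal/mol above the separated molecules, in free energy (harmonic, 1 atm) at ωB97M-V/def2-TZVP//B3LYP-D3(BJ)/def2-SVP in the gas phase. Low modes after Grimme bring a barrier that comes to 19.6 kcal/mol above the separated molecules, in free energy (low modes after Grimme, 1 atm) at ωB97M-V/def2-TZVP//B3LYP-D3(BJ)/def2-SVP in the gas phase. The standard state enters next, and the harmonic figure becomes a barrier that comes to 17.2 kcal/mol above the separated molecules, in free energy (harmonic, 1 M) at ωB97M-V/def2-TZVP//B3LYP-D3(BJ)/def2-SVP in the gas phase. With low modes after Grimme in that standard state, the value stands at a barrier that comes to 17.7 kcal/mol above the separated molecules, in free energy (low modes after Grimme, 1 M) at ωB97M-V/def2-TZVP//B3LYP-D3(BJ)/def2-SVP in the gas phase.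

All of these values count from the separated molecules. The other zero is the complex that the two partners form. From that complex the electronic count gives a barrier that comes to 13.0 kcal/mol above the complex of the two partners, in electronic energy at ωB97M-V/def2-TZVP//B3LYP-D3(BJ)/def2-SVP in the gas phase. In free energy the same zero gives a barrier that comes to 14.9 kcal/mol above the complex of the two partners, in free energy (harmonic, 1 atm) at ωB97M-V/def2-TZVP//B3LYP-D3(BJ)/def2-SVP in the gas phase. How far apart do the two zeros lie? Counted from the complex of the two partners the barrier in electronic energy at B3LYP-D3(BJ)/def2-SVP in the gas phase is 7.1 kcal/mol higher than counted from the separated molecules. Keep basis-set superposition in mind: with a double-zeta basis, partners that sit close use each other's basis functions, so the complex and the saddle point both come out a few kcal/mol too low relative to the separated molecules.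

Where the step leads is the last question. The path ends with a -101.7 kcal/mol reaction energy between the minima at the two ends of the path, in electronic energy at ωB97M-V/def2-TZVP//B3LYP-D3(BJ)/def2-SVP in the gas phase. The two sides stand at a -107.6 kcal/mol reaction energy between the separate, relaxed molecules of the two sides, in electronic energy at ωB97M-V/def2-TZVP//B3LYP-D3(BJ)/def2-SVP in the gas phase. The blind forecast of -78.0 kcal/mol for the reaction energy in electronic energy between the separate, relaxed molecules of the two sides at ωB97M-V/def2-TZVP//B3LYP-D3(BJ)/def2-SVP in the gas phase came out 29.6 kcal/mol too high.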